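The forecaster thought at once of a ring closure between a three-atom unit and an alkene, in which both new bonds would be made in the same event. The reaction as drawn is `FC(F)(F)[C:8]#[N+:1][O-:6].C[C:7]1=[CH:3]CCCC1=O>>C[C@@:7]12C(=O)CCC[C@@H:3]1[C:8](C(F)(F)F)=[N:1][O:6]2`. Reading the structures: C8 bears the trifluoromethyl group and is joined to N1, which is joined to O6. C7 bears a methyl group and sits next to the ketone carbon. C3 bears one hydrogen. C8-C3 forms and O6-C7 forms, and the isoxazoline ring so made is fused to the six-membered ketone ring. Partner A is `[O-:6][N+:1]#[C:8]C(F)(F)F`, which bears N1, O6 and C8, and partner B is `C[C:7]1=[CH:3]CCCC1=O`, which bears C3 and C7.

What did the forecaster make of the two ends? The forecaster reasoned that the trifluoromethyl group would pull down the empty orbital of the three-atom unit, so that the filled orbital of the alkene should feed into it. It reasoned that this interaction should be strongest between the less substituted alkene carbon and the carbon end of the other molecule. The forecaster expected that carbon-carbon contact to be the tighter one at the saddle point. The oxygen-carbon contact was expected to stay longer, since the forecaster thought that interaction electronically weaker and the methyl group in its way. On the barrier, the forecaster argued that two electron-poor molecules would give only a moderate orbital match, and it reasoned that the three-atom unit should need little bending. The forecaster concluded that the transition state should be early, since both new bonds would still be long and the pi systems only slightly disturbed.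

What has to be known first is whether a proper saddle point exists. The optimised structure has a single imaginary frequency of 363i cm-1, and the reacting atoms form a ring of five atoms there. How long is the carbon-carbon contact? The saddle point shows a C8-C3 distance of 2.17 Å at the transition state. The forecast of 2.15 Å for C8-C3 was 0.02 Å too short, which counts as a hit. The other contact is the next thing to ask about, and the geometry has an O6-C7 distance of 2.56 Å. On this second distance, the forecast of 2.50 Å for O6-C7 was 0.06 Å too short, which counts as a hit. For scale, the finished ring has a C8-C3 distance of 1.51 Å at the product end of the path and an O6-C7 distance of 1.47 Å.

Lengths alone do not say how much bonding there is. A convention is needed here: by bond order is meant the Wiberg bond order in the IAO basis, by charge the IAO charge, at B3LYP-D3(BJ)/def2-SVP. With that settled, C8-C3 has covered 31% of the way to its product bond order at the transition state, and O6-C7 has covered 16% of the way to its product bond order. As a single figure, the two forming bonds have made 24% of their change in bond order on average. Where on the path does the saddle point then lie? The blind forecast that the transition state would be early holds: the saddle point is early.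

Which way does charge move between the two molecules? In the calculation partner A has taken up 0.08 e of charge at the transition state. On the orbital side, the gap from the HOMO of partner B to the LUMO of partner A at B3LYP-D3(BJ)/def2-SVP, 5.6 eV, is smaller than the gap from the HOMO of partner A to the LUMO of partner B at B3LYP-D3(BJ)/def2-SVP, 6.9 eV.

How high is the climb? That question needs a convention too: unless something else is named, an energy here is an electronic energy at ωB97M-V/def2-TZVP on geometries from B3LYP-D3(BJ)/def2-SVP in the gas phase, and a barrier is counted from the separated molecules. What does it cost to bend each molecule into its shape at the saddle point? The electronic distortion energy of partner B at B3LYP-D3(BJ)/def2-SVP in the gas phase, 4.3 kcal/mol, is smaller than that of partner A, 16.9 kcal/mol. How much does the answer depend on the method? A sceptic wants several: keeping the structures of the saddle point and of the minima on both sides as B3LYP-D3(BJ)/def2-SVP gave them, the barrier in electronic energy above the separated molecules in the gas phase is 4.8 kcal/mol at B3LYP-D3(BJ)/def2-SVP, 12.3 kcal/mol at B3LYP/6-31G(d), 5.6 kcal/mol at PBE0-D3(BJ)/def2-SVP, 9.0 kcal/mol at PBE0-D3(BJ)/def2-TZVP and 10.7 kcal/mol at ωB97M-V/def2-TZVP. What lies on the far side is a reaction energy in electronic energy between the separate, relaxed molecules of the two sides at ωB97M-V/def2-TZVP//B3LYP-D3(BJ)/def2-SVP in the gas phase that comes to -52.2 kcal/mol. The value to judge by is a 10.7 kcal/mol barrier in electronic energy above the separated molecules at ωB97M-V/def2-TZVP//B3LYP-D3(BJ)/def2-SVP in the gas phase. The blind forecast of 14.0 kcal/mol for the barrier in electronic energy above the separated molecules at ωB97M-V/def2-TZVP//B3LYP-D3(BJ)/def2-SVP in the gas phase was 3.3 kcal/mol too high.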